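`COC(=O)[N-:5][N+:8](C)=[CH2:2].CC(C)[C:7]#[CH:4]>>COC(=O)[N:5]1[N:8](C)[CH2:2][C:7](C(C)C)=[CH:4]1`

`COC(=O)[N-:5][N+:8](C)=[CH2:2].COB(OC)[C:7]#[CH:4]>>COB(OC)[C:7]1=[CH:4][N:5](C(=O)OC)[N:8](C)[CH2:2]1`

The two reactions drawn here belong to one class: read from left to right, each is a 1,3-dipolar cycloaddition of an azomethine imine to an alkyne.

The azomethine imine is the same in the isopropyl member and the dimethoxyboryl member. It is a chain of three atoms, C2, N8 and N5: C2 is a methylene end, double-bonded to N8; N8 carries a methyl group and the formal positive charge; N5 carries the formal negative charge and a methyl ester group, attached through its carbonyl carbon. The partner in each member is a terminal alkyne, with C4 at the end carrying its hydrogen and the inner carbon C7 carrying the substituent. The bond changes are shared as well. Two bonds form, C2-C7 and N5-C4. C2-N8 drops to a single bond, and the triple bond C7-C4 becomes a double bond. The one group that is changed stands on C7, an atom that gains a bond: in the isopropyl member it is an isopropyl group, joined through its central carbon, and in the dimethoxyboryl member it is a boron atom with two methoxy groups, joined through boron. Each product is a neutral five-membered ring with two adjacent nitrogens and one carbon-carbon double bond. The ring runs N5, N8, C2, C7, C4, with the methyl ester group on N5, the methyl group on N8, the hydrogen on C4 and the changed group on C7.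

Each structure is the one optimised at B3LYP-D3(BJ)/def2-SVP, whatever the level of its energy; a barrier means, for both members, the height above the separated molecules; every barrier below is an electronic energy in the gas phase; a gap is called only where it is larger than 1.0 kcal/mol.

At M06-2X/def2-TZVP, the isopropyl member has a barrier of 9.1 kcal/mol and the dimethoxyboryl member one of 6.5 kcal/mol; the gap is 2.6 kcal/mol, and the lower barrier is the dimethoxyboryl member's.

The isopropyl member's barrier stands at 7.9 kcal/mol and the dimethoxyboryl member's at 5.5 kcal/mol at ωB97M-V/def2-TZVP; the dimethoxyboryl member's is the lower by 2.4 kcal/mol.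

The isopropyl member's barrier moves by -1.2 kcal/mol from M06-2X/def2-TZVP to ωB97M-V/def2-TZVP, the dimethoxyboryl member's by -1.0 kcal/mol; taken as the dimethoxyboryl member's barrier less the isopropyl member's, the gap is -2.6 kcal/mol at M06-2X/def2-TZVP and -2.4 kcal/mol at ωB97M-V/def2-TZVP, a move of 0.2 kcal/mol.

Taking the counted pairs of the class together, 158 pairs of 167 reactions, a gap moves by 0.2 kcal/mol in the median where a barrier moves by 1.0 kcal/mol (sizes alone), and by 0.3 kcal/mol or less in eight pairs of ten; 119 of the pairs have a gap that is called at M06-2X/def2-TZVP: at ωB97M-V/def2-TZVP the order is kept in 119 of these, turned round in none and too close to call in none; the count takes in this pair too.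

When a further pair of the class is taken up, the estimate of the gap at ωB97M-V/def2-TZVP is the gap at M06-2X/def2-TZVP, to within 0.3 kcal/mol in eight cases of ten; a barrier by itself moves by 1.0 kcal/mol in the median, at least twice as far as a gap (0.2 kcal/mol); how true either level is lies outside these numbers.

This pair's own move of the gap, 0.2 kcal/mol, lies within the 0.3 kcal/mol that covers eight cases of ten; the pair's order holds: the dimethoxyboryl member has the lower barrier at M06-2X/def2-TZVP and at ωB97M-V/def2-TZVP.

How often such an estimate holds was counted on some computed cases of the class; for further cases it may hold less often.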